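Notes to self on the diazo ketone plus vinyl sulfone cycloaddition. The two reactants are `CC(=O)[CH:5]=[N+:1]=[N-:6]` and `CS(=O)(=O)/[CH:8]=[CH:7]/C`, and the product is `CC(=O)[C@@H:5]1[N:1]=[N:6][C@H:7](C)[C@H:8]1S(C)(=O)=O`.

Reading the drawings. In the diazo compound, C5 carries one hydrogen and the acetyl group, and it is double bonded to N1. N1 has the formal positive charge, the terminal N6 the formal negative charge. In the alkene, C8 carries the methylsulfonyl group and C7 carries a methyl group, and the double bond is drawn trans. In the product, C5 is bonded to C8 and N6 is bonded to C7, so a five-membered ring has closed, made of C5, N1, N6, C7 and C8. The acetyl carbon and the sulfonyl carbon end up as neighbours in that ring, while the methyl-bearing carbon sits next to nitrogen.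

Bond bookkeeping. C5-C8 forms and N6-C7 forms. C5-N1 drops to a single bond. C8-C7 drops to a single bond. The nitrogen pair is drawn double on both sides, and I leave it at that. At the transition state the reacting atoms form a ring of five atoms, with the acetyl carbonyl group turned s-cis to the reacting C5-N1 double bond.

Questions for the walk along the path. How long are the two new bonds near the start of the stretch, and what does the energy stand at there? Where does the transition state lie? Does the path have an intermediate stop? How high is the barrier? What do the two new bonds look like on the product side?

Conventions once: the bond orders are of Wiberg's kind, in the IAO basis, and energies are given in electronic energy at B3LYP-D3(BJ)/def2-SVP in the gas phase, unless something else is named, and a barrier is counted from the complex of the two partners.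

Start at the reactant end and look at the two gaps that have to close, carbon to carbon and nitrogen to carbon. In the calculation, 2% into the stretch of the path in which the bonds change, the electronic energy at B3LYP-D3(BJ)/def2-SVP in the gas phase stands at 8.9 kcal/mol above the complex of the two partners; C5-C8 is 2.70 Å long (bond order 0.05), N6-C7 is 2.56 Å long (0.06).

Next thing to locate is the top. On the scan of the path, the transition state comes at 49% of the stretch of the path in which the bonds change, and judged by how far the bond changes have come, the transition state is central. As for stops along the way, the path has a single stage. For each new bond I also note its own midpoint: C5-C8 is half changed at 57% of the stretch of the path in which the bonds change, and N6-C7 is half changed at 54% of that stretch.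

Now the height. The computed path has a 21.7 kcal/mol barrier in electronic energy above the complex of the two partners at B3LYP-D3(BJ)/def2-SVP in the gas phase. A single-point check on the same geometries comes out as a 23.5 kcal/mol barrier in electronic energy above the complex of the two partners at ωB97M-V/def2-TZVP//B3LYP-D3(BJ)/def2-SVP in the gas phase.

Finally, move past the top and look at the same two contacts again, now on the product side of the ring closure. There, 77% into the stretch of the path in which the bonds change, the electronic energy at B3LYP-D3(BJ)/def2-SVP in the gas phase stands at 9.3 kcal/mol above the complex of the two partners; C5-C8 is 1.87 Å long (bond order 0.76), N6-C7 is 1.78 Å long (0.77).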